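`Fc1cccc([N:9]=[N+:5]=[N-:4])c1.N#C[C:7](C#N)=[CH2:3]>>N#C[C:7]1(C#N)[N:9](c2cccc(F)c2)[N:5]=[N:4][CH2:3]1`

`C[Si](C)(C)[N:9]=[N+:5]=[N-:4].N#C[C:7](C#N)=[CH2:3]>>C[Si](C)(C)[N:9]1[N:5]=[N:4][CH2:3][C:7]1(C#N)C#N`

One class holds both reactions shown: taken from left to right as drawn, either one is a 1,3-dipolar cycloaddition of an azide to an alkene.

The single change between the two reactions is the group on N9: the 3-fluorophenyl member carries a 3-fluorophenyl group there, the trimethylsilyl member a trimethylsilyl group. On the left-hand side of each reaction stand two separate molecules. One is the azide, a chain of three nitrogen atoms, N9, N5 and N4, with a formal positive charge on N5 and a formal negative charge on N4. The other is the alkene common to both members: its methylene carbon C3 is double-bonded to C7, and C7 bears two cyano groups. On the right-hand side of each reaction stands one molecule, a five-membered ring of N9, N5, N4, C3 and C7 with no formal charges. Every atom of the left-hand side stands on the right-hand side. Two bonds form in both members: N9-C7 and N4-C3. N9-N5 drops to a single bond, and C7-C3 drops to a single bond. In the 3-fluorophenyl member, a carbon of the benzene ring is attached to N9, and the fluorine stands meta to that carbon. In the trimethylsilyl member, silicon is attached to N9 and bears three methyl groups. The changed group sits directly on an atom whose bonds change: on the left-hand side on the end of the nitrogen chain, on the right-hand side on the ring atom bonded to N5 and C7.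

Gas phase and electronic energy are common to the four reaction energies; right-hand side less left-hand side, taken between the separate, relaxed molecules of the two sides: that is either member's reaction energy; two reaction energies within 1.0 kcal/mol of each other are too close to call; otherwise the more negative one is named as the lower; the same structures, those optimised at B3LYP-D3(BJ)/def2-SVP, are used at both levels. At B3LYP-D3(BJ)/def2-SVP, -16.3 kcal/mol is computed as the reaction energy of the 3-fluorophenyl member, -15.4 kcal/mol as that of the trimethylsilyl member, 0.9 kcal/mol from each other: no lower member is named. For the reaction energy at B3LYP-D3(BJ)/def2-TZVP the calculation returns -10.0 kcal/mol for the 3-fluorophenyl member and -8.7 kcal/mol for the trimethylsilyl member: the 3-fluorophenyl member is lower in reaction energy by 1.3 kcal/mol. The difference, the trimethylsilyl member's reaction energy less the 3-fluorophenyl member's, is what a formal exchange would cost or give: the trimethylsilyl member's reaction forwards together with the 3-fluorophenyl member's backwards. The 3-fluorophenyl member's reaction energy shifts by +6.3 kcal/mol between B3LYP-D3(BJ)/def2-SVP and B3LYP-D3(BJ)/def2-TZVP; the trimethylsilyl member's shifts by +6.7 kcal/mol; with its sign, the difference is +0.9 kcal/mol before and +1.3 kcal/mol after the change, 0.4 kcal/mol apart. The count for this class covers 490 pairs built from 505 reactions: a reaction energy shifts by 6.8 kcal/mol in the median, a difference by 0.4 kcal/mol (sizes only); eight in ten differences change by 0.9 kcal/mol at most; ranking is possible at B3LYP-D3(BJ)/def2-SVP for 350 pairs: at B3LYP-D3(BJ)/def2-TZVP the ranking comes out the same in 299, opposite in 1, too close to call in 50; this pair was itself counted. In the case of one more pair from this class, the difference at B3LYP-D3(BJ)/def2-TZVP can be put equal to the one at B3LYP-D3(BJ)/def2-SVP, a rule that is off by 0.9 kcal/mol or less eight times out of ten; in 299 of the 350 ranked pairs the lower member stays the same; for a single reaction energy the median shift is 6.8 kcal/mol, two times the difference's 0.4 kcal/mol or more; agreement between the two settings is counted; the accuracy of either level is a separate matter. This pair: a change of 0.4 kcal/mol in the difference, within the 0.9 kcal/mol that covers eight pairs in ten; the call is too close at B3LYP-D3(BJ)/def2-SVP; at B3LYP-D3(BJ)/def2-TZVP the lower reaction energy belongs to the 3-fluorophenyl member.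

How often such an estimate holds was counted on some computed cases of the class; for further cases it may hold less often.

With the geometries unchanged, a better level, ωB97M-V/def2-TZVP, gives reaction energies of -20.2 kcal/mol for the 3-fluorophenyl member and -18.8 kcal/mol for the trimethylsilyl member.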